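`Br[c:4]1[cH:6][cH:2]o[cH:5]1.c1coc([C:1](c2ccco2)=[S:9])c1`

C5-C1 and C2-S9 are the two bonds that have to form in `Br[c:4]1[cH:6][cH:2]o[cH:5]1.c1coc([C:1](c2ccco2)=[S:9])c1>>Br[C:4]1=[CH:6][C@H:2]2O[C@@H:5]1[C:1](c1ccco1)(c1ccco1)[S:9]2`. As drawn, from left to right, this step is a hetero-Diels-Alder reaction of a diene with a thiocarbonyl compound. In the furan ring of `Br[c:4]1[cH:6][cH:2]o[cH:5]1`, C5 and C2 are the two carbons attached to oxygen, and C4 carries the bromine. The partner `[S:9]=[C:1](c1ccco1)c1ccco1` brings C1, which bears two furan rings and is double-bonded to S9. Beyond the two new bonds, the drawn structures demand a shift of the double bonds. C1-S9 drops to a single bond. C5-C4 and C6-C2 drop to single bonds, and C4-C6 rises to a double bond. The ring oxygen stays attached to C5 and C2 and becomes a bridge between them.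

What is the height of the climb to the saddle point of this step? How many numbers can answer that for one structure, and how far apart do they stand? A number needs a convention first: here the level is ωB97M-V/def2-TZVP//B3LYP-D3(BJ)/def2-SVP in the gas phase, energies are told in electronic energy and a barrier is measured from the separated molecules, save where something else is named. The bare electronic energy of the saddle point gives an 11.8 kcal/mol barrier at ωB97M-V/def2-TZVP//B3LYP-D3(BJ)/def2-SVP in the gas phase, in electronic energy, above the separated molecules. This is the starting figure for every further kind of energy.

Zero-point energy is the first term to enter. With it, the same saddle point has a 12.3 kcal/mol barrier at ωB97M-V/def2-TZVP//B3LYP-D3(BJ)/def2-SVP in the gas phase, in electronic energy with zero-point energy, above the separated molecules. Going from electronic energy to electronic energy with zero-point energy at B3LYP-D3(BJ)/def2-SVP in the gas phase moves the barrier, counted from the separated molecules, by 0.5 kcal/mol: the two values count as about the same. The enthalpy of activation is the difference in enthalpy between the saddle point and the separated molecules, with zero-point and thermal terms counted on both sides. In enthalpy, the calculation arrives at a 12.0 kcal/mol barrier at ωB97M-V/def2-TZVP//B3LYP-D3(BJ)/def2-SVP in the gas phase, in enthalpy, above the separated molecules. Going from electronic energy to enthalpy at B3LYP-D3(BJ)/def2-SVP in the gas phase moves the barrier, counted from the separated molecules, by 0.2 kcal/mol: the two values count as about the same.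

Free energy is the next kind, and its first form treats all vibrations as harmonic. In that form the saddle point has a 26.3 kcal/mol barrier at ωB97M-V/def2-TZVP//B3LYP-D3(BJ)/def2-SVP in the gas phase, in free energy (harmonic, 1 atm), above the separated molecules. Going from electronic energy to free energy (harmonic, 1 atm) at B3LYP-D3(BJ)/def2-SVP in the gas phase raises the barrier, counted from the separated molecules, by 14.5 kcal/mol. The treatment of the low modes is the next setting to vary. Handled after Grimme, they give a 27.1 kcal/mol barrier at ωB97M-V/def2-TZVP//B3LYP-D3(BJ)/def2-SVP in the gas phase, in free energy (low modes after Grimme, 1 atm), above the separated molecules. Going from electronic energy to free energy (low modes after Grimme, 1 atm) at B3LYP-D3(BJ)/def2-SVP in the gas phase raises the barrier, counted from the separated molecules, by 15.3 kcal/mol.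

The standard state remains. Harmonic again, on the molar standard state, the saddle point has a 24.4 kcal/mol barrier at ωB97M-V/def2-TZVP//B3LYP-D3(BJ)/def2-SVP in the gas phase, in free energy (harmonic, 1 M), above the separated molecules. Going from electronic energy to free energy (harmonic, 1 M) at B3LYP-D3(BJ)/def2-SVP in the gas phase raises the barrier, counted from the separated molecules, by 12.6 kcal/mol. With the low modes handled after Grimme on that same standard state, the figure is a 25.2 kcal/mol barrier at ωB97M-V/def2-TZVP//B3LYP-D3(BJ)/def2-SVP in the gas phase, in free energy (low modes after Grimme, 1 M), above the separated molecules. Going from electronic energy to free energy (low modes after Grimme, 1 M) at B3LYP-D3(BJ)/def2-SVP in the gas phase raises the barrier, counted from the separated molecules, by 13.4 kcal/mol.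

Where does the step lead? The step has a reaction energy of -1.5 kcal/mol at ωB97M-V/def2-TZVP//B3LYP-D3(BJ)/def2-SVP in the gas phase, in electronic energy, between the minima at the two ends of the path. The same step has a reaction energy of 9.1 kcal/mol at B3LYP-D3(BJ)/def2-SVP in the gas phase, in electronic energy, between the minima at the two ends of the path.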